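Start with the groups in `COC(=O)C[C:5]#[N+:7][S-:3].C/[CH:4]=[CH:1]/CC#N>>COC(=O)C[C:5]1=[N:7][S:3][C@@H:4](C)[C@@H:1]1CC#N`. C5 bears a methylene that links it to the ester group, and it is joined to N7, which carries S3 at the end of the chain. N7 has a formal plus charge and S3 a formal minus charge. On the alkene, C4 bears a methyl group and C1 bears a cyanomethyl group.

Which bonds have to change? C5-C1 forms and S3-C4 forms. C1-C4 drops to a single bond, and C5-N7, drawn triple on the left, is drawn double on the right. The product is drawn with a five-membered ring. As drawn, from left to right, this step is a 1,3-dipolar cycloaddition of a nitrile sulfide to an alkene.

How high should the climb be? The forecaster reasoned that this dipole would react readily even with an unactivated alkene. It reasoned that neither alkene substituent would be conjugated with the double bond. The two substituents should add a cost, so the barrier was expected to sit somewhat above that of a bare alkene.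

How much energy should the step give off? The forecaster expected a strongly exothermic reaction since two new sigma bonds would replace two pi bonds. The unstable dipole should give way to a stable ring with a carbon-nitrogen double bond.

What, then, is the barrier? Energies are given in electronic energy at ωB97M-V/def2-TZVP//B3LYP-D3(BJ)/def2-SVP in the gas phase, unless something else is named, and a barrier is counted from the separated molecules. For this saddle point the calculation gives a barrier of 9.0 kcal/mol in electronic energy above the separated molecules at ωB97M-V/def2-TZVP//B3LYP-D3(BJ)/def2-SVP in the gas phase. The blind forecast of 14.0 kcal/mol for the barrier in electronic energy above the separated molecules at ωB97M-V/def2-TZVP//B3LYP-D3(BJ)/def2-SVP in the gas phase was 5.0 kcal/mol too high.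

What does zero-point energy do to that number? The vibrational correction yields a barrier of 10.2 kcal/mol in electronic energy with zero-point energy above the separated molecules at ωB97M-V/def2-TZVP//B3LYP-D3(BJ)/def2-SVP in the gas phase.

And the enthalpy? The enthalpy of activation is the heat content of the saddle point minus that of the separated molecules, with zero-point and thermal energy included. Counted this way, the step shows a barrier of 9.6 kcal/mol in enthalpy above the separated molecules at ωB97M-V/def2-TZVP//B3LYP-D3(BJ)/def2-SVP in the gas phase.

What happens with free energy? The harmonic treatment has a barrier of 24.5 kcal/mol in free energy (harmonic, 1 atm) above the separated molecules at ωB97M-V/def2-TZVP//B3LYP-D3(BJ)/def2-SVP in the gas phase. Going from electronic energy to free energy (harmonic, 1 atm) at B3LYP-D3(BJ)/def2-SVP in the gas phase raises the barrier, counted from the separated molecules, by 15.5 kcal/mol. The treatment of the low modes comes next, and it gives a barrier of 24.8 kcal/mol in free energy (low modes after Grimme, 1 atm) above the separated molecules at ωB97M-V/def2-TZVP//B3LYP-D3(BJ)/def2-SVP in the gas phase.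

What does the standard state change? The harmonic treatment now stands at a barrier of 22.6 kcal/mol in free energy (harmonic, 1 M) above the separated molecules at ωB97M-V/def2-TZVP//B3LYP-D3(BJ)/def2-SVP in the gas phase. With the low modes handled as well, the step has a barrier of 22.9 kcal/mol in free energy (low modes after Grimme, 1 M) above the separated molecules at ωB97M-V/def2-TZVP//B3LYP-D3(BJ)/def2-SVP in the gas phase.

Where does the step lead? The step has a reaction energy of -34.7 kcal/mol in electronic energy between the minima at the two ends of the path at B3LYP-D3(BJ)/def2-SVP in the gas phase. The path shows a reaction energy of -43.5 kcal/mol in electronic energy between the minima at the two ends of the path at ωB97M-V/def2-TZVP//B3LYP-D3(BJ)/def2-SVP in the gas phase. The molecules show a reaction energy of -55.3 kcal/mol in electronic energy between the separate, relaxed molecules of the two sides at ωB97M-V/def2-TZVP//B3LYP-D3(BJ)/def2-SVP in the gas phase. The blind forecast of -43.0 kcal/mol for the reaction energy in electronic energy between the separate, relaxed molecules of the two sides at ωB97M-V/def2-TZVP//B3LYP-D3(BJ)/def2-SVP in the gas phase was 12.3 kcal/mol too high.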